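`C[Si:3](C)(C)[C:1](c1c(F)c(F)c(F)c(F)c1F)=[O:6]>>C[Si:3](C)(C)[O:6][C:1]c1c(F)c(F)c(F)c(F)c1F`

`COc1ccc([C:1](=[O:6])[Si:3](C)(C)C)cc1>>COc1ccc([C:1][O:6][Si:3](C)(C)C)cc1`

The pair shown is made of two reactions of a single class: from left to right as drawn, a 1,2-shift of silicon from carbon to oxygen in an acylsilane each time.

The single change between the two reactions is the aryl ring on C1: a pentafluorophenyl ring in the pentafluorophenyl member, a 4-methoxyphenyl ring in the 4-methoxyphenyl member. On the left-hand side of each reaction stands an acylsilane, in which C1 is a carbonyl carbon, double-bonded to O6 and singly bonded to the ring and to Si3, the silicon of a trimethylsilyl group. On the right-hand side stands a neutral isomer of that molecule, in which the trimethylsilyl group is attached through Si3 to O6, and C1 carries two bonds, one to O6 and one to the ring. In both members the new bond Si3-O6 forms, Si3-C1 breaks, and C1-O6 drops to a single bond. The changed group sits on C1 on both sides, bonded directly to an atom whose bonds change. What distinguishes the two rings stands further off. In the pentafluorophenyl member, five fluorine atoms occupy the ring carbons other than the one bearing C1. In the 4-methoxyphenyl member, the methoxy group stands on the ring carbon para to the one bearing C1.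

Both reaction energies are defined alike: the difference between the reactant and the product, each at its lowest located minimum, with the left-hand side subtracted; reaction energies are ranked with their signs, the more negative being the lower, and not ranked at 1.0 kcal/mol or less apart; what is compared throughout is the reaction energy at B3LYP-D3(BJ)/def2-SVP in the gas phase; neither kind of energy has structures of its own: structures and harmonic frequencies are those of B3LYP-D3(BJ)/def2-SVP; each free energy is that of ideal gases at 1 atm and 298.15 K.

The pentafluorophenyl member's reaction energy in electronic energy amounts to 28.3 kcal/mol, the 4-methoxyphenyl member's to 27.6 kcal/mol; neither is named as the lower, since 0.7 kcal/mol is too close to call.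

Taken in free energy, the reaction energy is 25.3 kcal/mol in the pentafluorophenyl member's case and 26.7 kcal/mol in the 4-methoxyphenyl member's; the difference comes to 1.4 kcal/mol, and the lower value belongs to the pentafluorophenyl member.

On paper, the 4-methoxyphenyl member's reaction forwards and the pentafluorophenyl member's backwards add up to an exchange, whose energy is the 4-methoxyphenyl member's reaction energy less the pentafluorophenyl member's.

From electronic energy to free energy, -3.0 kcal/mol is the shift of the pentafluorophenyl member's reaction energy and -0.9 kcal/mol that of the 4-methoxyphenyl member's; the difference reads -0.7 kcal/mol in electronic energy and +1.4 kcal/mol in free energy and so changes by 2.1 kcal/mol.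

Within the class (98 counted pairs from 80 reactions), signs aside, the median is 0.8 kcal/mol for a reaction energy's shift and 0.4 kcal/mol for a difference's change, and 0.6 kcal/mol bounds the change in eight pairs out of ten; a lower member can be named in electronic energy in 47 pairs: in free energy the same member is lower in 41, the other in none, and the call is too close in 6; this pair was itself counted.

If a further pair from the class is to be judged, take the difference in free energy to be its value in electronic energy: within 0.6 kcal/mol of that value eight times out of ten; the lower member stays the lower in 41 of 47 pairs that can be ranked; the 0.4 kcal/mol of a difference compares with 0.8 kcal/mol for a reaction energy on its own: at least double; agreement between the two settings is counted; the accuracy of the harmonic treatment is a separate matter.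

For this pair the rule is off by 2.1 kcal/mol, a miss outside the 0.6 kcal/mol that covers eight pairs in ten; no ranking can be given in electronic energy; in free energy the pentafluorophenyl member is the lower.

How often such an estimate holds was counted on some computed cases of the class; for further cases it may hold less often.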